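`COC(=O)[C:6]1=[C:3](C(=O)C(F)(F)F)[C@@H:2]2O[C@H:7]1[CH:4]=[CH:9]2`

Which bonds have to be made and broken at C2, C3, C6 and C7 in `COC(=O)[C:6]1=[C:3](C(=O)C(F)(F)F)[C@@H:2]2O[C@H:7]1[CH:4]=[CH:9]2>>COC(=O)[C:6]#[C:3]C(=O)C(F)(F)F.o1[cH:2][cH:9][cH:4][cH:7]1`? As drawn, from left to right, this step is a retro-Diels-Alder loss of an alkyne from a 7-oxanorbornadiene to a furan. You break two bonds, C2-C3 and C7-C6, and you make none between atoms that were apart. Now read the reactant, `COC(=O)[C:6]1=[C:3](C(=O)C(F)(F)F)[C@H:2]2[CH:9]=[CH:4][C@@H:7]1O2`, atom by atom. Its carbon skeleton is a six-membered ring running C2, C3, C6, C7, C4, C9, and one oxygen bridges C2 and C7. What does that bridge give you? Two five-membered rings, each holding the oxygen, C2 and C7, one closed through C3 and C6, the other through C9 and C4. What sits at the bridgeheads? C2 and C7 each bear one hydrogen, and each is bonded to the oxygen. And at the two alkenes? C3 and C6 are joined by a double bond. C3 carries the trifluoroacetyl group through its ketone carbon, and C6 carries the methyl ester group through its carbonyl carbon. C4 and C9 are joined by the other double bond, and each bears one hydrogen. What comes out? One product is the alkyne `COC(=O)[C:6]#[C:3]C(=O)C(F)(F)F`, with the trifluoroacetyl group on C3 and the methyl ester group on C6. There, C6-C3 rises to a triple bond. The other is the furan `[cH:4]1[cH:9][cH:2]o[cH:7]1`, whose ring keeps the oxygen between C2 and C7. Write that ring with alternating bonds, and you see that C2-C9 and C4-C7 rise to double bonds, while C9-C4 drops to a single bond. Gas phase, electronic energies, barriers from the reactant at its lowest located minimum; the geometries come from B3LYP-D3(BJ)/def2-SVP. The barrier of this step: 28.3 kcal/mol at B3LYP-D3(BJ)/def2-SVP; 26.4 kcal/mol at B3LYP-D3(BJ)/def2-TZVP; the move, -1.9 kcal/mol. The class's own record, 193 steps computed alike: a median move of -1.6 kcal/mol, eight of ten from -2.4 kcal/mol to -1.2 kcal/mol: this step lies inside that span. Add the class's median to a barrier at B3LYP-D3(BJ)/def2-SVP: in eight of ten or more of these steps the sum lay within 0.8 kcal/mol of the barrier at B3LYP-D3(BJ)/def2-TZVP; on a next step of the class allow for as much. On this step itself 28.3 kcal/mol with the median added gives 26.7 kcal/mol, 0.3 kcal/mol from the 26.4 kcal/mol at B3LYP-D3(BJ)/def2-TZVP: within that allowance; taken as it is, the barrier at B3LYP-D3(BJ)/def2-SVP misses that at B3LYP-D3(BJ)/def2-TZVP by 1.9 kcal/mol; this step is one of the 193 steps counted. With the geometries unchanged, a better level, ωB97M-V/def2-TZVP, gives this step a barrier of 36.8 kcal/mol.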